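Two bonds have to be made or broken in `C[C:6](C)=[CH:4][CH2:8][O:2][S@:1](=O)c1ccc(Br)cc1>>C[C:6](C)([CH:4]=[CH2:8])[S:1](=O)(c1ccc(Br)cc1)=[O:2]`: C6-S1 forms and C8-O2 breaks. As drawn, from left to right, this step is a [2,3] rearrangement of an allyl sulfinate to an allyl sulfone. The reactant `C[C:6](C)=[CH:4][CH2:8][O:2][S@:1](=O)c1ccc(Br)cc1` is a sulfinate ester with a stereogenic sulfur. S1 carries three groups as drawn: a doubly bonded oxygen, a benzene ring with a bromine atom para to the sulfur, and the singly bonded O2. O2 is the bridge from S1 to the carbon chain, and its other neighbour is C8, a methylene carbon. C8 is bonded to C4, which bears one hydrogen, and C4 is joined by a double bond to C6. C6 bears two methyl groups and no hydrogen. The allyl unit therefore runs C8, C4, C6, with O2 at one end, and the new bond to sulfur stands at the other end, on the carbon with the two methyl groups. At the saddle point S1, O2, C8, C4 and C6 form a ring of five atoms. The product `[CH2:8]=[CH:4][C:6](C)(C)[S:1](=O)(=[O:2])c1ccc(Br)cc1` has a new quaternary carbon: C6 bears S1, C4 and its two methyl groups, and C6-C4 drops to a single bond. C4-C8 rises to a double bond, which leaves a terminal vinyl group on C6, with C8 as its methylene end. O2-S1 rises to a double bond, and S1, now bonded to two doubly bonded oxygens, the bromine-bearing ring and C6, is no longer a stereocentre. The geometries come from B3LYP-D3(BJ)/def2-SVP; the barriers, electronic energies in the gas phase, count from the reactant at its lowest located minimum. 30.8 kcal/mol at B3LYP-D3(BJ)/def2-SVP, 32.9 kcal/mol at ωB97M-V/def2-TZVP: this step's barrier moves by +2.1 kcal/mol between the two. Of its class 98 steps are computed alike: for them that move has a median of +0.7 kcal/mol, and eight of ten lie between -0.7 kcal/mol and +1.6 kcal/mol: this step lies over the upper end of that span. The allowance is larger than the size of the class's median move, +0.7 kcal/mol, and carries more weight; for a next step computed alike, put the ωB97M-V/def2-TZVP barrier at the B3LYP-D3(BJ)/def2-SVP barrier plus the class's median, allowance 1.4 kcal/mol: among the steps counted the allowance covered eight of ten or more. With nothing added this step's barriers at B3LYP-D3(BJ)/def2-SVP and at ωB97M-V/def2-TZVP lie 2.1 kcal/mol apart; adding the median gives 31.5 kcal/mol and leaves 1.4 kcal/mol: within the allowance; that allowance is the span's longer side from the median: a step can lie beyond the end nearer the median and within the allowance. The 98 steps counted do not include this step.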